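`C[C:1]#[N+:5][O-:3].O=S(=O)(c1ccc(Cl)cc1)[C:6]#[N:9]`

How does the group on C1 change the barrier of this ring closure, and what else changes along with it?

Let us start at the one place that varies: C1, the carbon that carries a methyl, bromo, chloro or cyano group in the four members of this series. Here are the four molecules that bear it: `C[C:1]#[N+:5][O-:3]` for methyl, `[O-:3][N+:5]#[C:1]Br` for bromo, `[O-:3][N+:5]#[C:1]Cl` for chloro and `N#C[C:1]#[N+:5][O-:3]` for cyano. Each of them holds the same chain of three atoms, with C1 triply bonded to N5 and N5 bonded to O3. The drawing puts a formal plus on N5 and a formal minus on O3. The partner stays the same throughout: it is `[N:9]#[C:6]S(=O)(=O)c1ccc(Cl)cc1`, where C6 is triply bonded to N9 and also bonded to the sulfur of a sulfonyl group, and that sulfur carries a para-chlorophenyl ring.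

Draw the methyl member whole and you see what all four share: `C[C:1]#[N+:5][O-:3].O=S(=O)(c1ccc(Cl)cc1)[C:6]#[N:9]>>C[c:1]1[n:5][o:3][c:6](S(=O)(=O)c2ccc(Cl)cc2)[n:9]1`. Two bonds form, C1-N9 and O3-C6. Now walk round the product, `C[c:1]1[n:5][o:3][c:6](S(=O)(=O)c2ccc(Cl)cc2)[n:9]1`: from C1 to N5, on to O3, on to C6, on to N9, and back to C1. That is a ring of five atoms. In all four members the transition state likewise has its reacting atoms in a ring of five. No bond is drawn as breaking: N5 stays joined to C1 and to O3, and N9 stays joined to C6. The formal charges of the chain are gone from the drawn product.

What differs, then? Only the group on C1, and it sits directly on one of the two carbons that take up a new bond, the one that joins N9. C6 holds the sulfonyl group in every member. To sort the members, look at the atom attached to C1. The methyl and cyano members attach a carbon there, with three hydrogens on it in the one and a triple bond to nitrogen in the other. The bromo and chloro members attach a halogen atom directly. Ring size gives no grouping, and neither do the atoms that take up the new bonds: N9 joins C1 and O3 joins C6 in all four.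

That leaves three questions, and we will take them one at a time. How high is the barrier for each group on C1? Does the energy of the whole reaction change from member to member along with it? And what do the two new bonds look like at the transition state?

Before any number, we need one convention: unless something else is named, barriers are counted from the separated molecules and given in electronic energy, in the gas phase, at ωB97M-V/def2-TZVP//B3LYP-D3(BJ)/def2-SVP. Now the barriers. In the calculation, in rising order of the barrier in electronic energy above the separated molecules at ωB97M-V/def2-TZVP//B3LYP-D3(BJ)/def2-SVP in the gas phase: the chloro member, 7.4 kcal/mol; the methyl member, 8.8 kcal/mol, and the bromo member, 9.2 kcal/mol, about the same; the cyano member, 13.8 kcal/mol. From one member to another the calculation covers a range of 6.4 kcal/mol between the lowest and the highest value of the barrier in electronic energy above the separated molecules at ωB97M-V/def2-TZVP//B3LYP-D3(BJ)/def2-SVP in the gas phase in the series.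

Next comes the whole reaction, from the starting molecules to the finished ring. Each member ends in a ring of five atoms with its own group on C1, for example `N#Cc1noc(S(=O)(=O)c2ccc(Cl)cc2)n1` for the cyano member and `O=S(=O)(c1ccc(Cl)cc1)c1nc(Cl)no1` for the chloro member. Here too the calculation ranks them: in rising order of the reaction energy in electronic energy between the separate, relaxed molecules of the two sides at ωB97M-V/def2-TZVP//B3LYP-D3(BJ)/def2-SVP in the gas phase: the chloro member, -70.0 kcal/mol; the bromo member, -66.5 kcal/mol; the methyl member, -62.3 kcal/mol; the cyano member, -59.2 kcal/mol.

Does the reaction energy go along with the barrier here?

Among the four members, in every pair that differs in both, the lower barrier in electronic energy above the separated molecules at ωB97M-V/def2-TZVP//B3LYP-D3(BJ)/def2-SVP in the gas phase goes with the lower reaction energy between the separate, relaxed molecules of the two sides.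

Now we look inside the transition state. Bond orders are Wiberg bond orders in the IAO basis, at B3LYP-D3(BJ)/def2-SVP. With that settled, where on the path does the transition state lie? The transition state is early in all four members.

Start with the two forming bonds as a pair, one member after another. The two forming bonds have made 22% of their change in bond order on average at the transition state of the methyl member, and the two forming bonds have made 21% of their change in bond order on average at the transition state of the bromo member. For the remaining two, the two forming bonds have made 20% of their change in bond order on average at the transition state of the chloro member, and the two forming bonds have made 22% of their change in bond order on average at the transition state of the cyano member.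

Now split the pair. How do C1-N9 and O3-C6 stand against each other in each member? C1-N9 and O3-C6 are about equally far along at the transition state of the methyl member, and at the transition state of the bromo member, C1-N9 and O3-C6 are about equally far along. The chloro group brings the next case: C1-N9 and O3-C6 are about equally far along at the transition state of the chloro member. The cyano member has its own two values: C1-N9 has made 26% of its change in bond order at the transition state of the cyano member, and O3-C6 has made 18% of its change in bond order.

How evenly do the two bonds change from one member to another? Across the series, in rising order of the synchronicity at the transition state: the cyano member, 0.82; the chloro member, 0.92, and the bromo member, 0.93, and the methyl member, 0.96, about the same.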